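Which bonds of `COC(=O)[C:1]1=[C:8](C=O)[CH2:5][O:7][C:4](=O)[CH2:6]1>>COC(=O)[C:1]([C:8](C=O)=[CH2:5])=[CH2:6].O=[C:4]=[O:7]` have to break, which change their order, and what barrier does this step carry?

The step drawn here, read from left to right, is a retro-hetero-Diels-Alder loss of carbon dioxide from a 3,6-dihydro-2-pyranone to a diene.

Two bonds have to break, C6-C4 and C5-O7, and the step makes no bond between atoms that are unbonded in the reactant. Four further bonds change their order in the drawn structures. C6-C1 rises to a double bond, C8-C5 rises to a double bond, O7-C4 rises to a double bond, and C1-C8 drops to a single bond.

The reactant is one molecule, `COC(=O)[C:1]1=[C:8](C=O)[CH2:5][O:7][C:4](=O)[CH2:6]1`, built on a six-membered ring of five carbons and one oxygen. Going round the ring, the atoms are C1, C8, C5, O7, C4 and C6. C1 and C8 share the one carbon-carbon double bond of the ring. C1 carries a methyl ester group and C8 carries an aldehyde group, and these two substituents stand on neighbouring ring atoms. C5 is a methylene group between C8 and the ring oxygen O7. C6 is a further methylene group, between C1 and C4. C4 is a carbonyl carbon: it bears a doubly bonded oxygen outside the ring and is bonded to O7 within the ring, and this makes the ring a cyclic ester. The list of changing bonds holds no bond to hydrogen and no bond within the two substituents.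

The step gives two molecules. C4, O7 and the carbonyl oxygen make up carbon dioxide, `O=C=O`. The other product, `[CH2:5]=[C:8](C=O)[C:1](=[CH2:6])C(=O)OC`, is an open chain with two new terminal methylene ends, at C6 and C5, and its two double bonds are linked by C1-C8.

Both barriers count from the reactant at its lowest located minimum, at B3LYP-D3(BJ)/def2-SVP, with geometries and harmonic frequencies of that level, as an ideal gas at 298.15 K and 1 atm; in this class one molecule passes through the saddle point. A Gibbs free energy of activation adds to the electronic barrier the changes in zero-point energy, thermal enthalpy and, times minus the temperature, entropy. A correction of -2.9 kcal/mol leads from 43.9 kcal/mol in electronic energy to 41.0 kcal/mol in free energy. One molecule keeps its translation and nearly all its rotation: the entropy term alone comes to -0.2 kcal/mol. Four in five of 491 counted reactions of the class show a correction from -2.9 kcal/mol to -1.4 kcal/mol, median -2.2 kcal/mol; here it lies at the lower end of that range. Among these reactions a correction of -2.2 kcal/mol brought the electronic barrier to the one in free energy, within a margin of 0.8 kcal/mol, in at least four cases in five. Here: 43.9 kcal/mol less 2.2 kcal/mol leaves 41.7 kcal/mol, against 41.0 kcal/mol computed: 0.7 kcal/mol apart, inside the margin.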